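A boron carrying two methoxy groups sits on a methylene carbon, and that methylene stands next to a ketone carbonyl with a para-chlorophenyl ring on it: `CO[B:8](OC)[CH2:4][C:3](c1ccc(Cl)cc1)=[O:5]>>CO[B:8](OC)[O:5][C:3](c1ccc(Cl)cc1)=[CH2:4]`. As drawn, from left to right, this step is a 1,3-shift of boron from carbon to oxygen in an alpha-boryl ketone.

In the reactant, `CO[B:8](OC)[CH2:4][C:3](c1ccc(Cl)cc1)=[O:5]`, B8 has three neighbours: the two methoxy oxygens and C4. C4 is the methylene carbon, bonded to B8, to C3 and to two hydrogens. C3 is the carbonyl carbon, bonded to C4, to the aryl ring and, by a double bond, to O5. O5 is the carbonyl oxygen and bears nothing else. C4 and O5 are both bonded to C3, so boron shifts between two atoms that flank the same carbon. The aryl ring sits directly on C3, with its chlorine at the para position. The ring and its chlorine stand outside the bond changes, and the two methoxy groups stay on B8 from start to finish, as do the two hydrogens on C4.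

All the bond changes lie among B8, C4, C3 and O5. One bond forms and one breaks. B8-O5 forms, a new bond from boron to the carbonyl oxygen. B8-C4 breaks, and C4 parts from boron. C4-C3 rises to a double bond. C3-O5 drops to a single bond. The product is `[CH2:4]=[C:3]([O:5][B:8](OC)OC)c1ccc(Cl)cc1`, an enol borate: boron now bears three oxygens, namely the two methoxy oxygens and O5, and C4 is a terminal methylene carbon with its double bond to C3, which keeps the aryl ring.

Geometries from B3LYP-D3(BJ)/def2-SVP; on them electronic energies in the gas phase, barriers from the reactant at its lowest located minimum. The barrier of this step: 27.6 kcal/mol at B3LYP-D3(BJ)/def2-SVP; 28.4 kcal/mol at B3LYP-D3(BJ)/def2-TZVP; the move, +0.8 kcal/mol. In its class, 50 steps computed alike, the same change comes to +1.4 kcal/mol in the median and to between +0.7 kcal/mol and +1.7 kcal/mol in eight of ten: this step lies inside that span. The barrier at B3LYP-D3(BJ)/def2-SVP with the class's median added came within 0.7 kcal/mol of the barrier at B3LYP-D3(BJ)/def2-TZVP in eight of ten or more of these steps: allow for as much on a next step of the class. This step's own sum, 29.0 kcal/mol, misses its barrier at B3LYP-D3(BJ)/def2-TZVP by 0.6 kcal/mol: within the allowance; without the median added the miss is 0.8 kcal/mol; this step is one of the 50 steps counted.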